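Start with the drawings. The dienophile is `[CH2:3]=[C:1](F)C=O`: C1 carries the fluorine and the formyl group, and C3 is a bare methylene end. The diene `[CH2:2]=[CH:7]/[CH:5]=[CH:4]/COC` has a bare methylene end at C2, and at the other end C4 carries a methoxymethyl group. Put a methyl group on C4 and the diene becomes `C=C/C=C/C`; nothing else in the pair differs.

Drawn out in full, the methoxymethyl reaction is `COC/[CH:4]=[CH:5]/[CH:7]=[CH2:2].O=C[C:1](F)=[CH2:3]>>COC[C@H:4]1[CH:5]=[CH:7][CH2:2][C@@:1](F)(C=O)[CH2:3]1`. C2-C1 forms and C4-C3 forms, and the product `COC[C@H:4]1[CH:5]=[CH:7][CH2:2][C@@:1](F)(C=O)[CH2:3]1` has a ring of six atoms. C5-C4 drops to a single bond, C2-C7 drops to a single bond, C1-C3 drops to a single bond, and C7-C5 rises to a double bond. The varied group sits directly on C4, an atom that gains a bond. Its oxygen stands one atom beyond the carbon joined to C4.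

The forecaster reasoned that the formyl group and the fluorine would draw density out of the dienophile. It reasoned that whatever fed electron density into C4 should lower the barrier. It thought of methyl as a plain donor that would do this. The forecaster argued that the oxygen of the methoxymethyl group would pull density back along the chain and make the diene a poorer partner. The forecaster assumed that the chain would add a conformational cost as well. The methyl diene should then have the lower barrier, and the forecaster guessed a definite gap between the two members.

Here the level is ωB97M-V/def2-TZVP//B3LYP-D3(BJ)/def2-SVP in the gas phase, energies are told in electronic energy and a barrier is measured from the separated molecules, save where something else is named. On the ordering of the two dienes, the blind forecast that the methyl member would have the lower barrier does not hold: the barrier in electronic energy above the separated molecules at ωB97M-V/def2-TZVP//B3LYP-D3(BJ)/def2-SVP in the gas phase for the methoxymethyl member, 16.3 kcal/mol, is lower than that for the methyl member, 17.4 kcal/mol. The blind forecast of 1.2 kcal/mol for the gap by which the methyl member would lie below the other, both barriers taken in electronic energy above the separated molecules at ωB97M-V/def2-TZVP//B3LYP-D3(BJ)/def2-SVP in the gas phase, came out 2.3 kcal/mol too large. With the methyl member as the reference, the barrier in electronic energy above the separated molecules at ωB97M-V/def2-TZVP//B3LYP-D3(BJ)/def2-SVP in the gas phase of the methoxymethyl member lies 1.1 kcal/mol below that of the methyl member.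

Now the transition states, each with its ring of six reacting atoms. The bond orders are of Wiberg's kind, in the IAO basis and the charges are IAO charges, at B3LYP-D3(BJ)/def2-SVP. The varied group stands on C4. The bonds to ask about are then C4-C3 and C2-C1, both of them new. At the transition state of the methoxymethyl member, C4-C3 is further along than C2-C1. Turning to the other diene, C4-C3 is further along than C2-C1 at the transition state of the methyl member. Placed along the path, the transition state is early in both members. Set side by side, the two members are about the same in the mean share of their change in bond order that the two forming bonds have made, the charge on C2, the charge on C4, the charge on C1, the charge on C3 and the synchronicity, all at the transition state.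

Where the step ends, the reaction energy in electronic energy between the separate, relaxed molecules of the two sides at ωB97M-V/def2-TZVP//B3LYP-D3(BJ)/def2-SVP in the gas phase for the methoxymethyl member, -49.7 kcal/mol, is lower than that for the methyl member, -48.0 kcal/mol. The method that supplied the geometries has its own pair of barriers: the barrier in electronic energy above the separated molecules at B3LYP-D3(BJ)/def2-SVP in the gas phase for the methoxymethyl member, 8.6 kcal/mol, is lower than that for the methyl member, 10.3 kcal/mol.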